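Which bonds change in `C[C@H:8]1[CH:6]=[CH:3][CH2:7][N:4]=[N:9]1>>C/[CH:8]=[CH:6]/[CH:3]=[CH2:7].[N:4]#[N:9]`, and what does the barrier of this step come to? The methyl group sits on C8, which also bears one hydrogen and is the one stereocentre of `C[C@H:8]1[CH:6]=[CH:3][CH2:7][N:4]=[N:9]1`. C8 is bonded to N9, and its carbon neighbour in the ring is C6, one end of the carbon-carbon double bond. C7 is a methylene group with no substituent; it is bonded to N4, and its carbon neighbour in the ring is C3, the other end of that double bond. Neither nitrogen bears a hydrogen or any other group. The ring as drawn has six atoms, in the sequence C8, C6, C3, C7, N4, N9. As drawn, from left to right, this step is a retro-Diels-Alder loss of dinitrogen from a 3,6-dihydropyridazine to a diene.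

Both ring bonds to nitrogen are lost: C8-N9 breaks and C7-N4 breaks. The ring is thereby open at both ends of the nitrogen pair. N4-N9 rises from a double to a triple bond, and this pair leaves as `N#N`. Among the four ring carbons, C8-C6 rises to a double bond, C3-C7 rises to a double bond, and C6-C3 drops to a single bond. No hydrogen changes its atom: C6 and C3 each keep theirs, and C7 keeps both of its own. The methyl carbon stays on C8. In `[CH2:7]=[CH:3]/[CH:6]=[CH:8]/C`, C8, the former stereocentre, now bears the methyl group, one hydrogen and a double bond to C6, drawn trans, and C7 is the methylene end of the chain. On geometries from B3LYP-D3(BJ)/def2-SVP throughout: electronic energies in the gas phase, with barriers from the reactant at its lowest located minimum. At B3LYP/def2-SVP this step's barrier is 8.3 kcal/mol, at B3LYP-D3(BJ)/def2-SVP 8.4 kcal/mol: a move by +0.1 kcal/mol. Its class, 326 steps computed alike, has a median of -0.2 kcal/mol for that change, with eight of ten from -0.8 kcal/mol to +0.4 kcal/mol: this step lies inside that span. The class's median move, -0.2 kcal/mol, is small: what counts on a next step of this class computed alike is the allowance: the barrier at B3LYP/def2-SVP with the median added came within 0.6 kcal/mol of the barrier at B3LYP-D3(BJ)/def2-SVP in eight of ten or more of these steps. Tried on this step: 8.1 kcal/mol expected, 8.4 kcal/mol found at B3LYP-D3(BJ)/def2-SVP: off by 0.3 kcal/mol, inside the allowance.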